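The bonds to be made and broken can be read from the reaction as drawn: `O=c1o[cH:6][c:8](-c2ccccc2)[cH:7][cH:5]1.CC(=O)[C:9]#[CH:3]>>CC(=O)[C:9]1=[CH:3][C@H:5]2C(=O)O[C@@H:6]1[C:8](c1ccccc1)=[CH:7]2`. As drawn, from left to right, this step is a Diels-Alder reaction of a 2-pyrone with an alkyne. Two bonds have to be made, C5-C3 and C6-C9, and no atom loses its link to a neighbour. The other changes are changes of bond order. The pyrone is a six-membered ring of five carbons and one oxygen. Going round it from the ring oxygen, one meets C6, which carries a hydrogen, then C8, which carries the phenyl group, then C7 and C5, each with a hydrogen, and then the carbonyl carbon, which closes back onto the ring oxygen. C6 and C5 are the two ends of the four-carbon stretch C6, C8, C7, C5, and these ends take up the new bonds. The alkyne has four carbons: its terminal carbon C3 bears a hydrogen, and C9 bears the acetyl group. C3 joins C5, the carbon beside the carbonyl carbon, and C9 joins C6, the carbon beside the ring oxygen. In the drawn pyrone, C6-C8 and C5-C7 each drop to a single bond, and C7-C8 rises to a double bond. C3-C9, a triple bond in the alkyne, is a double bond in the product. New in the product is a six-membered ring of carbons, C5, C3, C9, C6, C8 and C7, with the carbonyl carbon and the ring oxygen as a two-atom bridge between C5 and C6. C5 now bears C3, and C6 now bears C9. Both barriers are electronic energies in the gas phase, counted from the separated molecules, on geometries from B3LYP-D3(BJ)/def2-SVP. This step's barrier reads 18.4 kcal/mol at M06-2X/def2-TZVP and 17.6 kcal/mol at ωB97M-V/def2-TZVP, a move by -0.8 kcal/mol. Among the 77 steps of its class computed alike the median move is -0.6 kcal/mol; between -0.9 kcal/mol and +0.1 kcal/mol lie eight of ten: this step lies inside that span. In eight of ten or more of these steps the class's median, added to the barrier at M06-2X/def2-TZVP, gave the barrier at ωB97M-V/def2-TZVP to within 0.7 kcal/mol: on a next step of the class computed alike allow for that much. This step's own sum, 17.8 kcal/mol, misses its barrier at ωB97M-V/def2-TZVP by 0.2 kcal/mol: within the allowance; with nothing added the two barriers lie 0.8 kcal/mol apart; this step is itself among the 77 steps counted.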